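`C[C:7]#[N+:10][N-:4][C:8](c1cc(F)cc(F)c1)=[C:5](C)[CH3:1]`

A methyl group sits on C7, and C5 carries two methyl groups, one of which is C1, the carbon that holds H1 in the reaction as drawn: `C[C:7]#[N+:10][N-:4][C:8](c1cc(F)cc(F)c1)=[C:5](C)[CH3:1]>>C/[CH:7]=[N:10]/[N:4]=[C:8](/c1cc(F)cc(F)c1)[C:5](C)=[CH2:1]`. The step drawn here, read from left to right, is a [1,6] shift of hydrogen from a methyl group, cis to the dipole on the far carbon of the vinyl group, to the nitrile carbon of an N-vinyl nitrile imine, giving an azine. This shift is one of two rival steps of this nitrile imine, and this calculation does not show it to beat the other, ring closure to a 4H-pyrazole. In the reactant, C7 is triple-bonded to N10, N10 is singly bonded to N4, and the formal charges are drawn as plus on N10 and minus on N4. N4 is singly bonded to C8, which bears a phenyl ring with fluorine at both meta positions and is double-bonded to C5. H1 passes from C1 to C7, the two ends of a chain of six atoms: C1, C5, C8, N4, N10, C7. The H1-C1 bond breaks and the H1-C7 bond forms, which turns C1 into a methylene end and gives C7 one hydrogen beside its methyl group. N10-C7 drops from a triple to a double bond. C8-N4 rises to a double bond. C5-C8 drops to a single bond. C1-C5 rises to a double bond. The product is drawn with no formal charge on either nitrogen. On that side, C7 holds the former H1, a methyl group and N10; C8 holds N4, C5 and the fluorinated ring; C5 holds C8, C1 and its other methyl group. Every barrier is taken from the reactant at its lowest located minimum; the level is B3LYP-D3(BJ)/def2-SVP throughout, and the kind of energy is electronic; no structure was relaxed in a solvent model: each such model acts on the gas-phase geometries as they are. The barrier of this step is 22.3 kcal/mol in the gas phase, 21.3 kcal/mol in a conductor-like polarizable continuum model of acetonitrile: a change of -1.0 kcal/mol. Taking the 99 counted steps of the class together, the median shift of the barrier is -0.7 kcal/mol; eight of ten lie between -1.1 kcal/mol and -0.3 kcal/mol; this step belongs to those counted and lies within that span. As for a further step of this class, take 0.7 kcal/mol off its barrier in the gas phase to estimate the one in the conductor-like model of acetonitrile; that estimate has a margin of 0.4 kcal/mol (so far does the span reach from its median); what the margin covers is the shift's spread among the counted steps, not a model's error; more than half of the median shift is margin here (0.4 kcal/mol of 0.7 kcal/mol): the direction carries to a further step, the size much less so. On the present step 22.3 kcal/mol less 0.7 kcal/mol comes out at 21.6 kcal/mol, while the conductor-like model of acetonitrile gives 21.3 kcal/mol, and that leaves 0.3 kcal/mol, inside the margin; with nothing taken off the gap would be 1.0 kcal/mol.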